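`C/[CH:8]=[CH:2]\CO.C[C:7](=[O:4])[O:3][OH:10]>>C[C@H:8]1[C@@H:2](CO)[O:10]1.C[C:7]([OH:4])=[O:3]`

`C/[CH:8]=[CH:2]\CO.FC(F)(F)[C:7](=[O:4])[O:3][OH:10]>>C[C@@H:8]1[C@H:2](CO)[O:10]1.FC(F)(F)[C:7]([OH:4])=[O:3]`

Read from left to right, both reactions drawn here are of one class: each is an epoxidation of an alkene by a peracid (the Prilezhaev reaction).

What stays the same in both reactions is the alkene, a cis four-carbon allylic alcohol whose double bond joins C8, bearing a methyl group, to C2, bearing a hydroxymethyl group. Its partner in each case is a peracid: C7 carries the carbonyl oxygen O4 and the single-bonded O3, O3 is joined to O10, and O10 carries H10. The methyl member uses peracetic acid, the trifluoromethyl member trifluoroperacetic acid. In both members, C8-O10 and C2-O10 form, O10-O3 and O10-H10 break, and H10-O4 forms. C8-C2 drops to a single bond, C7-O4 drops to a single bond, and O3-C7 rises to a double bond. The one group that is changed stands on C7. No bond forms or breaks at C7 as drawn, but its two bonds to oxygen change order; the group sits next to these atoms and is attached to neither C8 nor C2. Each reaction gives an epoxide, a three-membered ring of two carbons and one oxygen with methyl and hydroxymethyl substituents, and a carboxylic acid: acetic acid in the methyl member, trifluoroacetic acid in the trifluoromethyl member.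

Both members' barriers are counted from the separated molecules; the barriers are given in electronic energy, in the gas phase; both levels use one set of geometries, optimised at B3LYP-D3(BJ)/def2-SVP; two barriers that lie 1.0 kcal/mol or less apart count as too close to call.

The methyl member comes to a barrier of 6.3 kcal/mol at B3LYP-D3(BJ)/def2-SVP, the trifluoromethyl member to one of 2.7 kcal/mol; the gap is 3.6 kcal/mol, and the lower barrier is the trifluoromethyl member's.

At B3LYP-D3(BJ)/def2-TZVP the calculation gives 8.7 kcal/mol for the methyl member and 3.5 kcal/mol for the trifluoromethyl member: the trifluoromethyl member has the lower barrier, by 5.2 kcal/mol.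

The change from B3LYP-D3(BJ)/def2-SVP to B3LYP-D3(BJ)/def2-TZVP moves the methyl member's barrier by +2.4 kcal/mol and the trifluoromethyl member's by +0.8 kcal/mol; the trifluoromethyl member's barrier less the methyl member's makes a gap of -3.6 kcal/mol before the change and of -5.2 kcal/mol after, a move of 1.6 kcal/mol.

With 551 pairs of 404 reactions of this class counted, the sizes of the moves have these medians: 1.8 kcal/mol for a barrier, 0.5 kcal/mol for a gap; for eight of ten gaps the move is 1.0 kcal/mol or less; 390 of the pairs have a gap that is called at B3LYP-D3(BJ)/def2-SVP: at B3LYP-D3(BJ)/def2-TZVP the order is kept in 355 of these, turned round in none and too close to call in 35; the count takes in this pair too.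

With a further pair of the class in view, the estimate of the gap at B3LYP-D3(BJ)/def2-TZVP is the gap at B3LYP-D3(BJ)/def2-SVP, to within 1.0 kcal/mol in eight cases of ten; a barrier by itself moves by 1.8 kcal/mol in the median, at least twice as far as a gap (0.5 kcal/mol); these numbers are on the change of level alone, not on how true either level is.

With 1.6 kcal/mol, the move of this pair's gap lies beyond the allowance of 1.0 kcal/mol; the pair's order holds: the trifluoromethyl member has the lower barrier at B3LYP-D3(BJ)/def2-SVP and at B3LYP-D3(BJ)/def2-TZVP.

How often such an estimate holds was counted on some computed cases of the class; for further cases it may hold less often.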